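Bonds to make and break in `COC(=O)[C:3]1=[C:10](c2ccccc2F)[N:2](C)[C:4](=[O:6])[C:8]1=[O:9]>>COC(=O)[C:3](/[C:10](c1ccccc1F)=[N:2]/C)=[C:8]=[O:9].[C-:4]#[O+:6]`: N2-C4 and C4-C8 break, and no bond forms between atoms that were apart.

The step drawn here, read from left to right, is a loss of carbon monoxide from a pyrrole-2,3-dione to an imidoylketene.

The left side is a single molecule, `COC(=O)[C:3]1=[C:10](c2ccccc2F)[N:2](C)[C:4](=[O:6])[C:8]1=[O:9]`. Its core is a five-membered ring of four carbons and one nitrogen. Reading round that ring, C3 is double-bonded to C10, C10 is bonded to N2, N2 to C4, C4 to C8, and C8 back to C3. C4 and C8 are neighbouring carbonyl carbons, C4 double-bonded to O6 and C8 double-bonded to O9. C3 carries the methyl ester group, C10 carries an ortho-fluorophenyl ring, and N2 carries a methyl group.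

The right side is two separate molecules, `C/[N:2]=[C:10](/[C:3](=[C:8]=[O:9])C(=O)OC)c1ccccc1F` and `[C-:4]#[O+:6]`. The small one is carbon monoxide: C4 and O6 alone, triple-bonded, with a formal minus charge on C4 and a formal plus charge on O6. The large one is an open chain. In it, N2-C10 rises to a double bond, C3-C10 drops to a single bond, and C8-C3 rises to a double bond. C8 now has two neighbours, C3 and O9, with a double bond to each: this is the ketene unit. C3 has three neighbours: C8, C10 and the ester carbon. C10 has N2, C3 and the fluorophenyl ring as its three neighbours. N2 has two: C10 and its methyl carbon.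

The comparison is of electronic energies in the gas phase; only the level of the energy changes: the geometries are those of B3LYP-D3(BJ)/def2-SVP; by reaction energy is meant the difference between the separate, relaxed molecules of the two sides.

This step's reaction energy reads 39.1 kcal/mol at B3LYP-D3(BJ)/def2-SVP and 30.2 kcal/mol at B3LYP-D3(BJ)/def2-TZVP: the reaction energy shifts by -8.9 kcal/mol.

Over 226 counted steps of this class, shifts run from -9.6 kcal/mol to -8.5 kcal/mol in eight cases of ten, with a median of -9.1 kcal/mol; this step is among those counted and lies inside that span.

Given a further step of the class, the class's rule gives its reaction energy at B3LYP-D3(BJ)/def2-TZVP as the one at B3LYP-D3(BJ)/def2-SVP less 9.1 kcal/mol, with a margin of 0.6 kcal/mol (how far the span above reaches from its median); what the margin covers is the shift's spread among the counted steps, not the error of either level.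

For this step the rule yields 39.1 kcal/mol less 9.1 kcal/mol, that is 30.0 kcal/mol; the value computed at B3LYP-D3(BJ)/def2-TZVP is 30.2 kcal/mol, 0.2 kcal/mol away, inside the margin.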